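Where between reactant and product does the transition state of the step `Fc1ccccc1[N+:2]([CH-:3][CH:9]=[CH2:6])=[CH2:8]>>Fc1ccccc1[N:2]1[CH:3]=[CH:9][CH2:6][CH2:8]1` lie?

The step drawn here, read from left to right, is a 1,5-electrocyclisation of a C-vinyl azomethine ylide.

The answer starts from the drawing. On the left, N2 carries a fluorophenyl ring, is joined to the methylene end C8 by a double bond, and is joined to C3, which bears the formal negative charge beside the formally positive N2. C3 is bonded to C9, and C9 is joined to the second methylene end, C6, by a double bond. The fluorine stands on the ring carbon next to the one bonded to N2, outside the chain that reacts. The chain C8, N2, C3, C9, C6 has two open ends, C8 and C6, so linking them closes a five-membered ring. C8-C6 forms, and the drawing shows no bond breaking outright. In the same step, C3-C9 rises to a double bond, N2-C8 drops to a single bond and C9-C6 drops to a single bond.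

How long is the new bond at the saddle point, and how much of it exists there? By bond order is meant the Wiberg bond order in the IAO basis, by charge the IAO charge, at B3LYP-D3(BJ)/def2-SVP. The optimised saddle point has a C8-C6 distance of 2.50 Å at the transition state, and the closed ring has a C8-C6 distance of 1.55 Å at the product end of the path. At the saddle point the calculation finds a bond order of 0.43 for C8-C6 at the transition state, and C8-C6 has covered 31% of the way to its product bond order. Along the chain, the same structure shows a bond order of 1.49 for C3-C9, a bond order of 1.27 for N2-C8 and a bond order of 1.46 for C9-C6.

What happens to the charge on the two ends as they approach? The methylene end on nitrogen shows a charge of -0.32 e on C8 at the reactant end of the path and a charge of -0.27 e on C8 at the transition state. The vinyl end shows a charge of -0.35 e on C6 at the reactant end of the path and a charge of -0.34 e on C6 at the transition state.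

This places the saddle point on the path: this is an early transition state. Does anything interrupt the path on its way to the ring? The path has a single stage.

How high is the climb, and where does the step end? The level is PBE0-D3(BJ)/def2-SVP//B3LYP-D3(BJ)/def2-SVP in the gas phase and the energies are given in electronic energy, unless something else is named; a barrier is counted from the reactant at its lowest located minimum. The calculation gives a 7.7 kcal/mol barrier in electronic energy above the reactant at its lowest located minimum at PBE0-D3(BJ)/def2-SVP//B3LYP-D3(BJ)/def2-SVP in the gas phase. For the step as a whole, from open chain to ring, the result is a reaction energy in electronic energy between the separate, relaxed molecules of the two sides at PBE0-D3(BJ)/def2-SVP//B3LYP-D3(BJ)/def2-SVP in the gas phase that comes to -50.2 kcal/mol.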